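In `CCOc1cccc([C:4]#[N+:5][S-:2])c1.Cl[C:8]#[CH:1]>>CCOc1cccc(-[c:4]2[n:5][s:2][c:8](Cl)[cH:1]2)c1`, the bonds C4-C1 and S2-C8 have to be made, and each of the triple bonds C4-N5 and C1-C8 drops to a double bond in a Kekulé drawing of the product. As drawn, from left to right, this step is a 1,3-dipolar cycloaddition of a nitrile sulfide to an alkyne.

The nitrile sulfide `CCOc1cccc([C:4]#[N+:5][S-:2])c1` contains the three-atom chain C4, N5, S2. C4 is triply bonded to N5, which bears a formal positive charge. S2 is singly bonded to N5, has no other neighbour and bears a formal negative charge. Beyond the chain, C4 carries a benzene ring, and that ring holds an ethoxy group meta to the carbon joined to C4. The alkyne `[CH:1]#[C:8]Cl` is chloroacetylene: C8 bears the chlorine, C1 bears the hydrogen, and these two carbons share the triple bond. Each end of the chain meets one end of the alkyne. As drawn, the carbon end C4 bonds to the hydrogen-bearing C1, and the sulfur end S2 bonds to the chlorine-bearing C8. No bond is broken outright in this step: the nitrogen-sulfur bond stands in both the nitrile sulfide and the product, and the carbon-chlorine and carbon-hydrogen bonds of the alkyne also remain. The chain contributes three ring atoms and the alkyne two. The product `CCOc1cccc(-[c:4]2[cH:1][c:8](Cl)[s:2][n:5]2)c1` is new by its five-membered isothiazole ring, which runs through C4, N5, S2, C8 and C1 and carries no formal charges. In it, C4 bears the ethoxy-substituted benzene ring, C8 bears the chlorine beside S2, and C1 bears the hydrogen between C4 and C8.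

Both barriers count from the separated molecules, at B3LYP-D3(BJ)/def2-SVP, with geometries and harmonic frequencies of that level, as ideal gases at 298.15 K and 1 atm each; in this class two molecules meet at the saddle point. Added here are the changes in zero-point energy and thermal enthalpy and the entropy term, which is minus the temperature times the change in entropy. 9.3 kcal/mol in electronic energy, 20.3 kcal/mol in free energy: a correction of +11.0 kcal/mol. By itself the entropy term is +11.0 kcal/mol: two molecules that moved freely are one unit at the saddle point, and that motion is now vibration. Over 337 counted reactions of the class: a median of +12.0 kcal/mol, +10.6 kcal/mol to +13.8 kcal/mol for four in five; here it lies inside that range. A margin of 1.8 kcal/mol around the electronic barrier plus 12.0 kcal/mol took in at least four in five of these reactions: keep it for a further reaction. Here: 9.3 kcal/mol plus 12.0 kcal/mol makes 21.3 kcal/mol, against 20.3 kcal/mol computed: 1.0 kcal/mol apart, inside the margin.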